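Four groups sit at the reacting atoms of `COC(=O)[c:10]1[n:4][n:8][cH:1][n:7][n:5]1.C[C:6]#[C:2]Br>>COC(=O)[C@:10]12[N:4]=[N:8][C@H:1]([N:7]=[N:5]1)[C:2](Br)=[C:6]2C`: on the ring, C10 carries a methyl ester and C1 a hydrogen, and on the alkyne, C6 carries a methyl group and C2 a bromine atom. As drawn, from left to right, this step is a Diels-Alder reaction of an azine with an alkyne. The azine is a six-membered ring of four nitrogen atoms and two carbon atoms. Its atoms run C10, N4, N8, C1, N7, N5, which places each carbon between two nitrogens and opposite the other carbon. The alkyne is propyne with bromine on its end carbon. The product is a single bicyclic molecule in which C10 and C1 are joined by three bridges: N4 and N8, N5 and N7, and C2 and C6. Two bonds form, C10-C6 and C1-C2, and no bond breaks as drawn. The new bonds pair the ester-bearing C10 with the methyl-bearing C6, and C1 with the bromine-bearing C2. N4-N8 and N5-N7 each rise to a double bond. C10-N4, C10-N5, N7-C1 and N8-C1 each drop to a single bond. C6-C2, a triple bond in the alkyne, is a double bond in the product. There, C10 has as neighbours the ester carbon, N4, N5 and C6, and C1 has its hydrogen, N7, N8 and C2. The two levels differ in how the energy is computed, not in the structures: the geometries are those of B3LYP-D3(BJ)/def2-SVP; all energies are electronic energies in the gas phase; a reaction energy is the difference between the separate, relaxed molecules of the two sides. For this step the calculation gives a reaction energy of -45.9 kcal/mol at B3LYP-D3(BJ)/def2-SVP and of -41.3 kcal/mol at B3LYP-D3(BJ)/def2-TZVP: the reaction energy shifts by +4.6 kcal/mol. For this class (182 counted steps), the median shift is +5.2 kcal/mol, with eight of ten between +4.1 kcal/mol and +6.1 kcal/mol; among those counted, this step lies inside that span. For a further step of this class, the class's rule gives that step's reaction energy at B3LYP-D3(BJ)/def2-TZVP as the one at B3LYP-D3(BJ)/def2-SVP plus 5.2 kcal/mol, usually to within 1.1 kcal/mol, that span's farthest reach from its median; the margin tells how well the one level can stand in for the other in this class, not how accurate either is. For this step the rule yields -45.9 kcal/mol plus 5.2 kcal/mol, that is -40.7 kcal/mol, where B3LYP-D3(BJ)/def2-TZVP gives -41.3 kcal/mol; the two values lie 0.6 kcal/mol apart, inside the margin; if the 5.2 kcal/mol is left out, the gap comes to 4.6 kcal/mol.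

How often such an estimate holds was counted on some computed cases of the class; for further cases it may hold less often.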